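The 4-cyanophenyl member: `[CH3:9][OH:8].N#Cc1ccc([C:7](C2CC2)=[O:3])cc1>>[CH2:9]=[O:8].N#Cc1ccc([C@H:7](C2CC2)[OH:3])cc1`. The 4-fluorophenyl member: `[CH3:9][OH:8].Fc1ccc([C:7](C2CC2)=[O:3])cc1>>[CH2:9]=[O:8].Fc1ccc([C@H:7](C2CC2)[OH:3])cc1`. The two reactions shown share their class: either one, taken from left to right as drawn, is an uncatalysed transfer of two hydrogens from an alcohol to a carbonyl group.

Both reactions have methanol on the left-hand side and formaldehyde on the right-hand side, and the atoms C9, O8, H8 and H9 play the same part in each. Beside methanol stands a ketone, whose carbonyl carbon C7 carries a cyclopropyl group and an aryl group and whose carbonyl oxygen is O3. Beside formaldehyde stands the secondary alcohol with the same carbon skeleton. On the right-hand side the former H9 is bonded to C7, whereas the left-hand side has it on C9: H9-C7 is new and H9-C9 is gone. The former H8 is bonded to O3 on the right-hand side and to O8 on the left-hand side: H8-O3 is new and O8-H8 is gone. C7-O3 drops to a single bond, and C9-O8 rises to a double bond. The one group that differs between the two reactions is the aryl group: 4-cyanophenyl in the 4-cyanophenyl member, 4-fluorophenyl in the 4-fluorophenyl member. On both sides of each reaction it sits on C7, an atom whose bonds change. The cyano group or the fluorine atom stands on the ring carbon para to the point of attachment, so it is on no atom whose bonds change and next to none.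

A reaction energy is, for both members, the difference between the separate, relaxed molecules of the two sides, left-hand side subtracted from right-hand side; the four numbers rest on the structures optimised at B3LYP-D3(BJ)/def2-SVP; a difference of 1.0 kcal/mol or less is too close to call; above that, the lower reaction energy is the more negative or less positive one; neither the kind of energy nor the medium changes: each number is an electronic reaction energy in the gas phase. The 4-cyanophenyl member's reaction energy at B3LYP-D3(BJ)/def2-SVP amounts to 12.7 kcal/mol, the 4-fluorophenyl member's to 14.1 kcal/mol; the two differ by 1.4 kcal/mol, with the 4-cyanophenyl member the lower. The 4-cyanophenyl member has a reaction energy of 13.0 kcal/mol at B3LYP-D3(BJ)/def2-TZVP, the 4-fluorophenyl member one of 14.5 kcal/mol, so that the 4-cyanophenyl member lies 1.5 kcal/mol lower. Subtracting the 4-cyanophenyl member's reaction energy from the 4-fluorophenyl member's gives the energy of a formal exchange: the 4-fluorophenyl member's reaction forwards, the 4-cyanophenyl member's backwards. The shifts from B3LYP-D3(BJ)/def2-SVP to B3LYP-D3(BJ)/def2-TZVP are +0.3 kcal/mol (the 4-cyanophenyl member) and +0.4 kcal/mol (the 4-fluorophenyl member); the difference between the two changes by 0.1 kcal/mol, from +1.4 kcal/mol to +1.5 kcal/mol. From 225 reactions of this class 249 pairs were formed and counted: 0.4 kcal/mol is the median size of a difference's change, 1.0 kcal/mol that of a reaction energy's shift; in eight pairs out of ten the change is 0.8 kcal/mol or less; ranking is possible at B3LYP-D3(BJ)/def2-SVP for 157 pairs: at B3LYP-D3(BJ)/def2-TZVP the ranking comes out the same in 146, opposite in none, too close to call in 11; that count includes this pair. If a further pair from the class is to be judged, no correction is applied: the difference at B3LYP-D3(BJ)/def2-SVP is taken over at B3LYP-D3(BJ)/def2-TZVP, and eight times out of ten that misses by 0.8 kcal/mol or less; the ranking is kept in 146 of 157 ranked pairs; one reaction energy alone shifts by 1.0 kcal/mol in the median, at least double the 0.4 kcal/mol of a difference; agreement between the two settings is counted; the accuracy of either level is a separate matter. This pair's own difference changes by 0.1 kcal/mol between the two settings, within the rule's 0.8 kcal/mol; the ranking is the same both times: the 4-cyanophenyl member lies lower at B3LYP-D3(BJ)/def2-SVP and at B3LYP-D3(BJ)/def2-TZVP.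

How often such an estimate holds was counted on some computed cases of the class; for further cases it may hold less often.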